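How far does the barrier of this step depend on the kind of calculation, and what should I allow for on a next step of its sort?

Start with the groups at the reacting atoms, in the reaction as drawn: `[H]/N=[C:8](C)\[CH:6]=[C:3](\N)[O:1]C>>[H]/N=[C:8](/C)[O:1]C.N[C:3]#[CH:6]`. Sorted by what happens to the bonds, this step stands with steps that start from one molecule, from a public data set, recomputed alike, in which likewise a carbon-oxygen bond forms, a carbon-carbon bond breaks, a carbon-oxygen bond breaks and a carbon-carbon double bond becomes a triple bond. For the class it counts which bonds change and which of them share an atom, nothing else in the molecule; no member has more than 10 non-hydrogen atoms.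

The reactant is one open chain with no ring. C8 carries a methyl group and a doubly bonded nitrogen that bears one hydrogen. Its remaining bond runs to C6, a carbon with one hydrogen, and C6 is joined by a double bond to C3. C3 carries an amino group and the oxygen O1, and O1 bears a methyl group, the two forming a methoxy group on C3. Along the chain the reacting atoms run O1, C3, C6, C8, so O1 and C8 are the two ends of the reacting stretch. In the step the new C8-O1 bond forms, C8-C6 breaks, C3-O1 breaks, and C3-C6 rises to a triple bond. At the transition state these reacting atoms form a ring of four atoms. Two molecules result. In one, C8 now bears the methoxy oxygen O1 in place of C6. In the other, C3 and C6 share the new triple bond, with the amino group on C3 and a hydrogen on C6.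

Electronic energies in the gas phase, barriers from the minimum at the reactant end of the path; both levels on geometries from B3LYP-D3(BJ)/def2-SVP. 84.5 kcal/mol at B3LYP/def2-SVP, 84.8 kcal/mol at B3LYP-D3(BJ)/def2-SVP: this step's barrier moves by +0.3 kcal/mol between the two. The class's own record, 87 steps computed alike: a median move of +0.1 kcal/mol, eight of ten from -0.6 kcal/mol to +0.7 kcal/mol: this step lies inside that span. The class's median move is small, +0.1 kcal/mol, so it is the allowance that counts; what carries over to a next step computed alike is the barrier at B3LYP/def2-SVP plus the class's median, with an allowance of 0.7 kcal/mol, as an estimate of the barrier at B3LYP-D3(BJ)/def2-SVP: eight of ten or more of the counted steps lay inside. With nothing added this step's barriers at B3LYP/def2-SVP and at B3LYP-D3(BJ)/def2-SVP lie 0.3 kcal/mol apart; adding the median gives 84.6 kcal/mol and leaves 0.2 kcal/mol: within the allowance. The 87 steps counted include this step.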